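Let us put the starting ring on the board, `[H]/N=C1/C[N:8]=[CH:6][N:9]=[C:5]1C`, and beside it what it turns into, `[H]/N=C1/C[N:8]2[CH:6]=[N:9][C:5]12C`. We read the groups off the drawing. C5 is a ring carbon that carries a methyl group, is doubly bonded to N9, and has as its other ring neighbour the carbon bearing the exocyclic imine with its N-H bond. N9 is singly bonded to C6, the one ring carbon with a single hydrogen. C6 is doubly bonded to N8, and N8 is attached to the ring methylene, which leads back to the imine carbon. So the reactant is a six-membered ring.

Now the product. C5-N8 forms, a new bond across the ring. C5-N9 drops to a single bond, C6-N9 rises to a double bond, and C6-N8 drops to a single bond. The ring is thereby cut into two four-membered rings that share the new bond. C5 ends with four single bonds, the methyl group still on it, and N8 ends with three single bonds.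

The reacting atoms C5, N9, C6 and N8 form a ring of four atoms at the transition state. What do we want to know? How high does the energy go on the way? Where on the path does the transition state lie? How long is C5-N8 at the points we stop at, and what is its bond order there? Does the path have one stage or several?

We need conventions for this walk: bond orders are Wiberg bond orders in the IAO basis; and the level is B3LYP-D3(BJ)/def2-SVP in the gas phase and the energies are given in electronic energy, unless something else is named; a barrier is counted from the minimum at the reactant end of the path.

We start at the reactant end and look across the ring, from the methyl-bearing carbon to the nitrogen beside the methylene. In the calculation, at 2% of the stretch of the path in which the bonds change the electronic energy at B3LYP-D3(BJ)/def2-SVP in the gas phase is 72.0 kcal/mol above the minimum at the reactant end of the path, with C5-N8 at 2.21 Å (bond order 0.16).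

Next we ask for the top of the path. Here the transition state comes at 16% of the stretch of the path in which the bonds change, and judged by how far the bond changes have come, the transition state is early. The climb itself comes out as a barrier of 73.4 kcal/mol in electronic energy above the minimum at the reactant end of the path at B3LYP-D3(BJ)/def2-SVP in the gas phase. On the same geometries the second method yields a barrier of 70.5 kcal/mol in electronic energy above the minimum at the reactant end of the path at ωB97M-V/def2-TZVP//B3LYP-D3(BJ)/def2-SVP in the gas phase.

As for the shape of the profile, the path runs in one stage.

How far along is the new bond when it stands midway in its own change? The computed bond orders say that C5-N8 reaches half of its change at 32% of the stretch of the path in which the bonds change.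

We move on toward the product end and look once again at the same pair of atoms, their distance and their bond order, with the energy beside them. There, at 47% of the stretch of the path in which the bonds change the electronic energy at B3LYP-D3(BJ)/def2-SVP in the gas phase is 68.2 kcal/mol above the minimum at the reactant end of the path, with C5-N8 at 1.96 Å (bond order 0.63).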